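In what two ways can `CCC(=O)c1cccc([C:3]#[N+:4][S-:6])c1` add across the triple bond of `[CH:9]#[C:7]Br`, and how do the two paths compare at their transition states and in their barriers?

Both paths share their starting structures and their overall plan. One molecule carries a chain of three atoms, C3, N4 and S6, with a benzene ring on C3 and a ketone group on that ring; N4 bears a formal positive charge and S6 a formal negative one. The other molecule is a two-carbon alkyne in which C7 bears the bromine and C9 the hydrogen. On either path C3 and S6, the two ends of the chain, each take one alkyne carbon: two new bonds form, and N4 stays between them. The product on either path holds a five-membered ring of one sulfur, one nitrogen and three carbons. C3-N4 and C7-C9, both drawn as triple bonds in the reactants, end up as bonds of that ring.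

The fork lies in which alkyne carbon goes to which end of the chain. On the substituted carbon at sulfur path, C3-C9 and S6-C7 form, and the bromine ends up on the ring carbon next to sulfur, in `CCC(=O)c1cccc(-[c:3]2[cH:9][c:7](Br)[s:6][n:4]2)c1`. On the substituted carbon at carbon path, C3-C7 and S6-C9 form, and the bromine ends up on the ring carbon next to C3, in `CCC(=O)c1cccc(-c2nscc2Br)c1`.

For the transition states, by bond order is meant the Wiberg bond order in the IAO basis, by charge the IAO charge, at B3LYP-D3(BJ)/def2-SVP. Three things are open. How evenly does each path make its two bonds? How high is each barrier? What sets the two transition states apart?

Start with the substituted carbon at sulfur path. Which of its two new bonds has come further at the transition state? At the transition state of the substituted carbon at sulfur path, C3-C9 and S6-C7 are about equally far along. The alkyne carbons there carry a charge of -0.25 e on C9 at the transition state of the substituted carbon at sulfur path and a charge of -0.17 e on C7.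

Now the substituted carbon at carbon path, with the same question. At the transition state of the substituted carbon at carbon path, S6-C9 and C3-C7 are about equally far along. Its alkyne carbons carry a charge of -0.22 e on C7 at the transition state of the substituted carbon at carbon path and a charge of -0.20 e on C9.

Where do the two saddle points stand on the way from reactants to product? The transition state is early in both paths.

Now for the heights. Unless something else is named, an energy here is an electronic energy at ωB97M-V/def2-TZVP on geometries from B3LYP-D3(BJ)/def2-SVP in the gas phase, and a barrier is counted from the separated molecules. How high does each path go? The barrier in electronic energy above the separated molecules at ωB97M-V/def2-TZVP//B3LYP-D3(BJ)/def2-SVP in the gas phase on the substituted carbon at carbon path, 12.5 kcal/mol, and that on the substituted carbon at sulfur path, 12.0 kcal/mol, are about the same. Stated as a gap, the barrier in electronic energy above the separated molecules at ωB97M-V/def2-TZVP//B3LYP-D3(BJ)/def2-SVP in the gas phase of the substituted carbon at sulfur path and that of the substituted carbon at carbon path lie 0.5 kcal/mol apart, which counts as about the same. As the verdict on the two paths, the substituted carbon at sulfur path and the substituted carbon at carbon path lie too close to name a winner.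

The two products come next. The reaction energy in electronic energy between the separate, relaxed molecules of the two sides at ωB97M-V/def2-TZVP//B3LYP-D3(BJ)/def2-SVP in the gas phase on the substituted carbon at carbon path, -91.2 kcal/mol, and that on the substituted carbon at sulfur path, -91.6 kcal/mol, are about the same.

What, then, sets the two transition states apart? The two paths are about the same in the mean share of their change in bond order that the two forming bonds have made, the charge on C3 and the charge on S6, all at the transition state. The measure left to set side by side is the balance between the two forming bonds: the synchronicity at the transition state of the substituted carbon at sulfur path, 0.97, is larger than that at the transition state of the substituted carbon at carbon path, 0.91.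

How far does the comparison of barriers hang on the method? The barrier in electronic energy above the separated molecules at B3LYP-D3(BJ)/def2-SVP in the gas phase on the substituted carbon at carbon path, 9.1 kcal/mol, is higher than that on the substituted carbon at sulfur path, 7.9 kcal/mol.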